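`C=C/[CH:1]=[CH:4]\[CH:5]=[CH:6]/[CH2:9]C1CCC1>>C=C[CH2:1]/[CH:4]=[CH:5]\[CH:6]=[CH:9]\C1CCC1` is the cyclobutyl member, `C=C/[CH:1]=[CH:4]\[CH:5]=[CH:6]/[CH2:9]F>>C=C[CH2:1]/[CH:4]=[CH:5]\[CH:6]=[CH:9]\F` the fluoro member. The two reactions shown share their class: either one, taken from left to right as drawn, is a [1,5]-sigmatropic hydrogen shift.

Same in both: an open chain with C1, C4, C5, C6 and C9 in a row, a vinyl group on C1, and H9 as the atom that changes partners. Note for later: read each reaction from the two saturated ends. On the left-hand side of each, C9 is the saturated carbon of the chain, holding H9, and the double bonds of the stretch run C1 to C4 and C5 to C6. On the right-hand side, C1 is the saturated carbon. What the right-hand side has new, in both members: H9-C1 forms and H9-C9 is gone. Also, C4-C1 drops to a single bond, C6-C5 drops to a single bond, C5-C4 rises to a double bond and C9-C6 rises to a double bond. C9 and C1 lie four bonds apart along the chain.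

The one change between members is the group on C9: a cyclobutyl group in the cyclobutyl member, a fluorine atom in the fluoro member. On both sides it sits directly on C9, an atom whose bonds change: on the left beside H9, on the right on the new double bond to C6.

Neither the kind of energy nor the level changes: each number is an electronic reaction energy at B3LYP-D3(BJ)/def2-SVP; the four numbers rest on the structures optimised in the gas phase; for both members the reaction energy is taken between the reactant and the product, each at its lowest located minimum, right-hand side less left-hand side; reaction energies are ranked with their signs, the more negative being the lower, and not ranked at 1.0 kcal/mol or less apart. The cyclobutyl member's reaction energy in the gas phase amounts to 4.9 kcal/mol, the fluoro member's to 3.5 kcal/mol: a difference of 1.4 kcal/mol, and the fluoro member lies lower. For the reaction energy in a conductor-like polarizable continuum model of acetonitrile the calculation returns 5.0 kcal/mol for the cyclobutyl member and 4.2 kcal/mol for the fluoro member: a difference of 0.8 kcal/mol, too close to call. The difference, the fluoro member's reaction energy less the cyclobutyl member's, is what a formal exchange would cost or give: the fluoro member's reaction forwards together with the cyclobutyl member's backwards. From the gas phase to the conductor-like model of acetonitrile, +0.1 kcal/mol is the shift of the cyclobutyl member's reaction energy and +0.7 kcal/mol that of the fluoro member's; the difference was -1.4 kcal/mol and becomes -0.8 kcal/mol: a change of 0.6 kcal/mol. In this class, where 206 pairs of 137 reactions are counted, 0.3 kcal/mol is the median size of a difference's change, 0.3 kcal/mol that of a reaction energy's shift; in eight pairs out of ten the change is 0.8 kcal/mol or less; 120 pairs can be ranked in the gas phase, and in the conductor-like model of acetonitrile the ranking is unchanged in 91, reversed in none and lost, as too close, in 29; the pairs counted for the class include this pair. For one more pair from the class, take the difference as it stands in the gas phase and use that value in the conductor-like model of acetonitrile: eight pairs out of ten stay within 0.8 kcal/mol; in 91 of the 120 ranked pairs the lower member stays the same; here the difference is no steadier than a single reaction energy, whose median shift is 0.3 kcal/mol against 0.3 kcal/mol; the counts compare one setting with the other and give no verdict on the continuum model. For this pair the rule is off by 0.6 kcal/mol, a miss within the 0.8 kcal/mol that covers eight pairs in ten; in the gas phase the lower reaction energy belongs to the fluoro member; in the conductor-like model of acetonitrile the call is too close.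

How often such an estimate holds was counted on some computed cases of the class; for further cases it may hold less often.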